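How close did a forecast made from the drawn structures alone come to the calculation on this step?

The forecaster could see the structures, the bonds that change, the level of theory, the medium and what was asked; it could see no computed number. So let us look at what lay in front of it, which was `C[C:5]#[N+:7][N-:6]c1ccccc1.[CH:2]#[CH:1]>>C[c:5]1[n:7][n:6](-c2ccccc2)[cH:1][cH:2]1`. As drawn, from left to right, this step is a 1,3-dipolar cycloaddition of a nitrile imine to an alkyne. Partner A is `C[C:5]#[N+:7][N-:6]c1ccccc1`, which bears C5, N6 and N7, and partner B is `[CH:2]#[CH:1]`, which bears C1 and C2. As drawn, C5 carries a methyl group and is triply bonded to N7. N7 bears the formal positive charge, and N6 bears the formal negative charge and the phenyl group. C1 and C2 are joined by a triple bond. Two bonds form: C5-C2 and N6-C1. The drawn product contains a five-membered ring.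

Now follow the reasoning step by step. The forecaster reasoned that trading pi bonds for sigma bonds should make the step strongly exothermic. It reasoned that the transition state should therefore be early, with both forming bonds still long. The forecaster thought that partner A should be a reactive dipole with a small frontier-orbital gap, and that partner B should bring no activating group. The forecaster inferred a value for the barrier from these points. It reasoned that C5 should be the more reactive terminus, with the larger orbital coefficient. The forecaster argued that the phenyl group should draw the negative charge of N6 into its ring. The forecaster expected a shorter C5-C2 and a longer N6-C1 at the transition state.

Now we can set each item beside the calculation. It locates a saddle point with a single imaginary frequency of 351i cm-1, and the path runs in one stage. Looking at the motion across that saddle point, of the stretching of the two forming bonds in the imaginary mode, C5-C2 makes up 75%. The optimised structure has C5-C2 measuring 2.32 Å at the transition state, and the forecast of 2.22 Å for C5-C2 was 0.10 Å too short, which counts as a hit. At the nitrogen end of the ring closure we find N6-C1 measuring 2.48 Å; the forecast of 2.55 Å for N6-C1 was 0.07 Å too long, which counts as a hit. For scale, the finished ring has C5-C2 measuring 1.43 Å at the product end of the path and N6-C1 measuring 1.37 Å.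

Next comes the height of the climb, and for that, here the level is ωB97M-V/def2-TZVP//B3LYP-D3(BJ)/def2-SVP in the gas phase, energies are told in electronic energy and a barrier is measured from the separated molecules, save where something else is named. A first figure is a barrier of 3.7 kcal/mol in electronic energy above the separated molecules at B3LYP-D3(BJ)/def2-SVP in the gas phase. The second figure is a barrier of 6.8 kcal/mol in electronic energy above the separated molecules at ωB97M-V/def2-TZVP//B3LYP-D3(BJ)/def2-SVP in the gas phase. The blind forecast of 14.0 kcal/mol for the barrier in electronic energy above the separated molecules at ωB97M-V/def2-TZVP//B3LYP-D3(BJ)/def2-SVP in the gas phase was 7.2 kcal/mol too high. Looking inside the saddle point, the electronic distortion energy of partner B at B3LYP-D3(BJ)/def2-SVP in the gas phase, 3.7 kcal/mol, is smaller than that of partner A, 9.2 kcal/mol. Against these stands an electronic interaction energy of -9.1 kcal/mol between the two distorted partners at the transition state at B3LYP-D3(BJ)/def2-SVP in the gas phase. The whole reaction comes to a reaction energy of -110.9 kcal/mol in electronic energy between the separate, relaxed molecules of the two sides at ωB97M-V/def2-TZVP//B3LYP-D3(BJ)/def2-SVP in the gas phase.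

That leaves the look of the transition state, and here by bond order is meant the Wiberg bond order in the IAO basis, by charge the IAO charge, at B3LYP-D3(BJ)/def2-SVP. The saddle point has a C5-C2 bond order of 0.22 at the transition state and an N6-C1 bond order of 0.17. The old multiple bonds carry a C5-N7 bond order of 2.13 and a C2-C1 bond order of 2.73. C5-C2 has made 17% of its change in bond order, and N6-C1 has made 12% of its change in bond order. At the transition state, C5-C2 and N6-C1 are about equally far along, with a synchronicity of 0.85 at the transition state. The two forming bonds have made 15% of their change in bond order on average at the transition state, and the blind forecast that the transition state would be early holds: the transition state is early.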